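The forecaster could see the structures, which bonds change, the level and the medium, and it could see no number of the calculation. The reaction as drawn is `C/[N+:5]([CH2-:1])=[CH:8]/[C:7](C)=O.c1ccc([C:6]#[CH:2])nc1>>C[N:5]1[CH2:1][C:6](c2ccccn2)=[CH:2][C@@H:8]1[C:7](C)=O`. As drawn, from left to right, this step is a 1,3-dipolar cycloaddition of an azomethine ylide to an alkyne. Partner A is `[CH2-:1]/[N+:5](C)=[CH:8]\[C:7](C)=O`, which bears C1, N5, C7 and C8, and partner B is `[CH:2]#[C:6]c1ccccn1`, which bears C2 and C6.

In partner A, N5 bears a methyl group and carries a formal positive charge. It is joined to C1, the methylene end with the formal negative charge, and by a double bond to C8. C8 carries one hydrogen and the acetyl group, whose carbonyl carbon is C7. In partner B, C6 carries a pyridine ring, attached at the position next to the ring nitrogen, and C2 is the terminal carbon of the alkyne. Two bonds form, C8-C2 and C1-C6. The product is a five-membered ring with one nitrogen. The link between C2 and C6 is a triple bond in partner B and a double bond in the product, the double bond between N5 and C8 becomes a single bond, and the acetyl group stays on the ring.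

From these structures the forecaster reasoned that C1 was the nucleophilic end of the ylide. It reasoned that the acetyl group on C8 deactivated the other end. The forecaster thought that the pyridyl group polarised the alkyne at C6, which is probably a mistake, since this group tends to make the far carbon, C2, the electrophilic end. On that premise of the forecaster's, C2 was thought to be a terminal carbon with little driving polarisation. On the same premise, the pairing of C1 with C6 should have the strongest orbital overlap. C1-C6 was expected to be the shorter forming bond at the transition state, and C8-C2 was expected to be the longer one. The forecaster argued that the alkyne had to bend and that its triple bond was stiff. It reasoned that the acetyl group made the ylide a weakened dipole. Both effects should raise the barrier above the complex of the partners. The forecaster expected an exergonic step. It pictured an early transition state with both forming bonds still long.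

The saddle point located by the calculation has the s-cis shape, with the oxygen of the non-reacting carbonyl group on the same side of its bond to C8 as the double bond between C8 and N5. At this structure the new bond to the terminal alkyne carbon appears as C8-C2 measuring 2.41 Å at the transition state, on the way to C8-C2 measuring 1.51 Å at the product end of the path. The blind forecast of 2.50 Å for C8-C2 at the transition state was 0.09 Å too long, which counts as a hit. The new bond at the pyridine-bearing carbon appears as C1-C6 measuring 2.34 Å, and the path ends with C1-C6 measuring 1.51 Å at the product end of the path. The blind forecast of 2.30 Å for C1-C6 at the transition state was 0.04 Å too short, which counts as a hit. Side by side, C1-C6 at the transition state, 2.34 Å, is shorter than C8-C2, 2.41 Å.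

Lengths give one view of the saddle point, and electron counts give another. Bond orders are Wiberg bond orders in the IAO basis and charges are IAO charges, at B3LYP-D3(BJ)/def2-SVP. The bond order of C8-C2 at the transition state, 0.24, and that of C1-C6, 0.25, are about the same. Among the existing bonds, the saddle structure has a bond order of 2.52 for C2-C6 at the transition state, a bond order of 1.41 for C1-N5 and a bond order of 1.15 for C8-C7. C8-C2 has covered 23% of the way to its product bond order, and C1-C6 has covered 24% of the way to its product bond order. On average the two forming bonds stand at 23% of their change in bond order. The optimised structure has a synchronicity of 0.97 at the transition state. C1-C6 and C8-C2 are about equally far along at the transition state. Along the path the bonds change in one stage. The blind forecast that the transition state would be early holds: the transition state is early.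

Electrons also pass between the two molecules on the way to the saddle point. Partner A has given up 0.15 e of charge at the transition state, and partner B has taken up 0.15 e of charge at the transition state.

The energies remain. For these, energies are given in free energy (harmonic, 1 atm) at M06-2X/def2-TZVP//B3LYP-D3(BJ)/def2-SVP in the gas phase, unless something else is named, and a barrier is counted from the complex of the two partners. Bending both partners into their saddle-point shapes has a cost, and the electronic distortion energy of partner A at B3LYP-D3(BJ)/def2-SVP in the gas phase, 9.0 kcal/mol, and that of partner B, 9.1 kcal/mol, are about the same. Set against that cost stands an electronic interaction energy of -17.9 kcal/mol between the two distorted partners at the transition state at B3LYP-D3(BJ)/def2-SVP in the gas phase. Across the whole step the path arrives at a reaction energy in free energy (harmonic, 1 atm) between the minima at the two ends of the path at M06-2X/def2-TZVP//B3LYP-D3(BJ)/def2-SVP in the gas phase that comes to -54.8 kcal/mol. The last question is how high the saddle point stands. With the saddle point and the minima on both sides kept as optimised at B3LYP-D3(BJ)/def2-SVP, the barrier in free energy (harmonic, 1 atm) above the complex of the two partners in the gas phase comes to 9.9 kcal/mol at B3LYP-D3(BJ)/def2-SVP, 10.7 kcal/mol at M06-2X/6-311+G(d,p), 7.8 kcal/mol at PBE0-D3(BJ)/def2-SVP, 12.6 kcal/mol at ωB97X-D/def2-TZVP and 11.2 kcal/mol at M06-2X/def2-TZVP. The blind forecast of 19.5 kcal/mol for the barrier in free energy (harmonic, 1 atm) above the complex of the two partners at M06-2X/def2-TZVP//B3LYP-D3(BJ)/def2-SVP in the gas phase was 8.3 kcal/mol too high.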